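A: If I keep one saddle point for this step and only swap the level of theory, how far does the barrier move?

B: Start with what sits around the reacting atoms in the drawing: `CS(=O)(=O)[C-:4]([N+:1](C)=[CH2:3])[C:8](CC#N)=[O:5]>>CS(=O)(=O)[C:4]1=[C:8](CC#N)[O:5][CH2:3][N:1]1C`. C4 carries the formal negative charge and is bonded to the methylsulfonyl group, to N1 and to C8. N1 carries the formal positive charge and a methyl group, and it is double-bonded to the methylene end C3. C8 holds the cyanomethyl group and the carbonyl oxygen O5.

Now compare the two sides. The new bond C3-O5 forms, and the product has a five-membered ring of N1, C3, O5, C8 and C4. N1-C3 drops to a single bond, C8-O5 drops to a single bond, and C4-C8 rises to a double bond. As drawn, from left to right, this step is a ring closure of an acyl azomethine ylide to a 4-oxazoline.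

The saddle point and the minima on both sides were optimised at B3LYP-D3(BJ)/def2-SVP, and every other level here is a single point on those geometries. That leaves three questions. What does going to each other level do to the barrier? How high is the barrier at each level? What reaction energy does each level give?

Unless something else is named, an energy here is an electronic energy at B3LYP-D3(BJ)/def2-SVP in the gas phase and a barrier is counted from the reactant at its lowest located minimum.

Two of the other levels carry one functional's name and differ in basis set. For the first of the pair, set against B3LYP-D3(BJ)/def2-SVP, M06-2X/6-311+G(d,p)//B3LYP-D3(BJ)/def2-SVP moves the barrier, counted from the reactant at its lowest located minimum, by 0.9 kcal/mol: the two values count as about the same; both barriers are in electronic energy in the gas phase. For the second, set against B3LYP-D3(BJ)/def2-SVP, M06-2X/6-31G(d)//B3LYP-D3(BJ)/def2-SVP moves the barrier, counted from the reactant at its lowest located minimum, by 0.3 kcal/mol: the two values count as about the same; both barriers are in electronic energy in the gas phase. Then comes a third level: set against B3LYP-D3(BJ)/def2-SVP, PBE0-D3(BJ)/def2-TZVP//B3LYP-D3(BJ)/def2-SVP lowers the barrier, counted from the reactant at its lowest located minimum, by 2.2 kcal/mol; both barriers are in electronic energy in the gas phase. And a fourth: set against B3LYP-D3(BJ)/def2-SVP, ωB97X-D/def2-SVP//B3LYP-D3(BJ)/def2-SVP moves the barrier, counted from the reactant at its lowest located minimum, by 0.7 kcal/mol: the two values count as about the same; both barriers are in electronic energy in the gas phase.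

How high, then, is the barrier itself? Level after level on the same structures (the saddle point and the minima on both sides, from B3LYP-D3(BJ)/def2-SVP), the barrier in electronic energy above the reactant at its lowest located minimum in the gas phase reads 4.4 kcal/mol at B3LYP-D3(BJ)/def2-SVP, 5.3 kcal/mol at M06-2X/6-311+G(d,p), 4.1 kcal/mol at M06-2X/6-31G(d), 2.2 kcal/mol at PBE0-D3(BJ)/def2-TZVP and 3.7 kcal/mol at ωB97X-D/def2-SVP.

Now the reaction energies, in the same order of levels. The step starts out with a reaction energy of -7.3 kcal/mol at B3LYP-D3(BJ)/def2-SVP in the gas phase, in electronic energy, between the reactant and the product, each at its lowest located minimum. Next stands a reaction energy of -11.2 kcal/mol at M06-2X/6-311+G(d,p)//B3LYP-D3(BJ)/def2-SVP in the gas phase, in electronic energy, between the reactant and the product, each at its lowest located minimum, and then comes a reaction energy of -13.8 kcal/mol at M06-2X/6-31G(d)//B3LYP-D3(BJ)/def2-SVP in the gas phase, in electronic energy, between the reactant and the product, each at its lowest located minimum. Behind these stand a reaction energy of -12.9 kcal/mol at PBE0-D3(BJ)/def2-TZVP//B3LYP-D3(BJ)/def2-SVP in the gas phase, in electronic energy, between the reactant and the product, each at its lowest located minimum and a reaction energy of -12.4 kcal/mol at ωB97X-D/def2-SVP//B3LYP-D3(BJ)/def2-SVP in the gas phase, in electronic energy, between the reactant and the product, each at its lowest located minimum.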